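Two bonds have to be made and two broken in `O[CH:3]=[O:2].C=C(C)[CH:8]([OH:7])[CH3:9]>>C=C(C)[CH:8]=[O:7].O[CH:3]([OH:2])[CH3:9]`: C3-C9 and O2-H7 form, and C9-C8 and H7-O7 break. Read off the drawing, the acid `[O:2]=[CH:3]O` carries C3 as its carbonyl carbon, with O2 as the doubly bonded oxygen. The second partner, `C=C(C)[CH:8]([CH3:9])[OH:7]`, is a secondary alcohol: C8 bears the hydroxyl oxygen O7, H7 is the hydrogen on O7, and C9 is the methyl carbon on C8, which also bears an isopropenyl group. The methyl group of C9 changes carbon, from C8 to C3, and H7 changes oxygen, from O7 to O2. In the same step C8-O7 rises to a double bond and C3-O2 drops to a single bond. The products as drawn are `C=C(C)[CH:8]=[O:7]`, with O7 as the carbonyl oxygen on C8, and `[CH3:9][CH:3](O)[OH:2]`, in which C3 carries C9 and O2 with the former H7 on it. The isopropenyl group appears unchanged on the right-hand side, still attached to C8.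

The reacting atoms C3, O2, H7, O7, C8 and C9 form a ring of six atoms at the transition state. In that ring C9 lies between C8 and C3, and H7 lies between O7 and O2. The drawing fixes the start, the finish and the atoms that take part; the course between them remains open. Where on the path does the transition state lie? Do the bonds change together or one after the other? And how high is the barrier?

Answers have to come from the calculation, and two conventions apply to all that comes next. Unless something else is named, an energy here is an electronic energy at B3LYP-D3(BJ)/def2-SVP in the gas phase, and a barrier is counted from the complex of the two partners. For the bonds, the bond orders are of Wiberg's kind, in the IAO basis and the charges are IAO charges.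

The four contacts to watch are those of C9 with C8 and C3 and those of H7 with O7 and O2: 25% into the stretch of the path in which the bonds change, the electronic energy at B3LYP-D3(BJ)/def2-SVP in the gas phase stands at 50.7 kcal/mol above the complex of the two partners; C3-C9 is 2.55 Å long (bond order 0.05), O2-H7 is 1.60 Å long (0.13), C9-C8 is 2.09 Å long (0.75), H7-O7 is 0.98 Å long (0.73).

The next place to look is the top of the climb, the saddle point of the path. Its position is plain from the calculation: the transition state comes at 55% of the stretch of the path in which the bonds change, and judged by how far the bond changes have come, the transition state is central. The height of that saddle point comes out as a barrier of 71.6 kcal/mol in electronic energy above the complex of the two partners at B3LYP-D3(BJ)/def2-SVP in the gas phase. Beside it stands a barrier of 80.1 kcal/mol in electronic energy above the complex of the two partners at ωB97M-V/def2-TZVP//B3LYP-D3(BJ)/def2-SVP in the gas phase.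

Which of the bonds has come furthest at this saddle point? C9-C8 is further along than C3-C9 at the transition state, and at the transition state, C9-C8 is further along than H7-O7. For the two bonds that form, O2-H7 and C3-C9 are about equally far along at the transition state.

Each bond also has its own midpoint along the path. C9-C8 is half changed at 46% of the stretch of the path in which the bonds change, and C3-C9 is half changed at 59% of that stretch. Turning to the hydrogen, which passes from O7 to O2, along the path H7-O7 and O2-H7 change together.

Past the saddle point, the place to look is again the four contacts of the ring, with C3 and O2 as the new partners of C9 and H7: 75% into the stretch of the path in which the bonds change, the electronic energy at B3LYP-D3(BJ)/def2-SVP in the gas phase stands at 54.5 kcal/mol above the complex of the two partners; C3-C9 is 2.01 Å long (bond order 0.77), O2-H7 is 0.99 Å long (0.70), C9-C8 is 2.53 Å long (0.05), H7-O7 is 1.51 Å long (0.16). At 75% of that stretch the path is not yet at its end: the energy there lies 44.8 kcal/mol above the minimum at the product end of the path. The calculation gives a reaction energy in electronic energy between the minima at the two ends of the path at B3LYP-D3(BJ)/def2-SVP in the gas phase that comes to 9.7 kcal/mol.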